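`C[c:3]1[n:1][cH:5][cH:7][n:2][n:8]1.C[C:4](C)=[CH2:11]>>C[C@:3]12[N:1]=[CH:5][C@H:7]([N:2]=[N:8]1)[CH2:11][C:4]2(C)C`

`C[c:3]1[n:1][cH:5][cH:7][n:2][n:8]1.CC(C)[C:4](C)=[CH2:11]>>CC(C)[C@:4]1(C)[C@@:3]2(C)[N:1]=[CH:5][C@H:7]([N:2]=[N:8]2)[CH2:11]1`

The two reactions shown share their class: either one, taken from left to right as drawn, is a Diels-Alder reaction of an azine with an alkene or allene.

The methyl member and the isopropyl member start from one azine, `C[c:3]1[n:1][cH:5][cH:7][n:2][n:8]1`, a six-membered ring of C3, N1, C5, C7, N2 and N8 in which C3 carries a methyl group. Its partner on the left-hand side is an alkene with C11 as its methylene end and with one methyl group on C4 in both members. The second group on C4 is the one change: a methyl group in the methyl member, an isopropyl group in the isopropyl member. The right-hand side of each reaction is one bicyclic molecule, with C3 and C7 as bridgeheads joined by three two-atom bridges. Two bonds are new there: C3-C4 forms, and C7-C11 forms. No connection between atoms is gone. In the ring, C3-N8, N2-C7, C3-N1 and C5-C7 each drop to a single bond. N8-N2 rises to a double bond, and N1-C5 rises to a double bond. In the alkene part, C4-C11 drops to a single bond. On the left-hand side the changed group sits directly on the alkene carbon C4. On the right-hand side it sits directly on C4 again, an atom of the new bond C3-C4.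

Reactants and products keep their gas-phase structures, and the solvent model is applied to these in a single-point calculation; the level B3LYP-D3(BJ)/def2-SVP and electronic energy are common to the four reaction energies; a reaction energy is, for both members, the difference between the separate, relaxed molecules of the two sides, left-hand side subtracted from right-hand side; which member has the lower, that is the more negative, reaction energy is said only for differences above 1.0 kcal/mol.

The reaction energies in the gas phase are -11.2 kcal/mol (the methyl member) and -8.7 kcal/mol (the isopropyl member); the methyl member's reaction energy is the lower of the two, by 2.5 kcal/mol.

The methyl member's reaction energy in a conductor-like polarizable continuum model of acetonitrile amounts to -10.0 kcal/mol, the isopropyl member's to -7.5 kcal/mol: a difference of 2.5 kcal/mol, and the methyl member lies lower.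

The difference, the isopropyl member's reaction energy less the methyl member's, is what a formal exchange would cost or give: the isopropyl member's reaction forwards together with the methyl member's backwards.

From the gas phase to the conductor-like model of acetonitrile, +1.2 kcal/mol is the shift of the methyl member's reaction energy and +1.2 kcal/mol that of the isopropyl member's: the difference stays at +2.5 kcal/mol, the same to the tenth.

In this class, where 319 pairs of 277 reactions are counted, this change of medium shifts a reaction energy by 1.5 kcal/mol and the difference within a pair by 0.7 kcal/mol, median sizes; in eight pairs out of ten the difference changes by at most 1.3 kcal/mol; ranking is possible in the gas phase for 233 pairs: in the conductor-like model of acetonitrile the ranking comes out the same in 207, opposite in none, too close to call in 26; this pair is one of the pairs counted for the class.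

In the case of one more pair from this class, estimate the difference in the conductor-like model of acetonitrile by the one in the gas phase; eight times out of ten the two lie within 1.3 kcal/mol; the ranking is kept in 207 of 233 ranked pairs; single reaction energies are shifted at least twice as much, 1.5 kcal/mol against 0.7 kcal/mol in the median; the counts compare one setting with the other and give no verdict on the continuum model.

The rule holds exactly here: the difference is the same to the tenth at both settings; the ranking is the same both times: the methyl member lies lower in the gas phase and in the conductor-like model of acetonitrile.

How often such an estimate holds was counted on some computed cases of the class; for further cases it may hold less often.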